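The reactant `C[C:3]12O[CH:2]1[CH:5]2[CH:6]=O` is drawn as two three-membered rings that share one bond. The ring oxygen bridges C3 and C2, and C5 bridges the same two carbons, so that C3-C2 is the edge common to both rings. C3 carries a methyl group, C2 carries a hydrogen, and C5 carries the formyl group whose carbon is C6. The product `C[C:3]1=[CH:5][CH:2]([CH:6]=O)O1` is a four-membered ring made of the oxygen, C3, C5 and C2, and here the formyl group sits on C2. Reading one drawing against the other gives the changes. The bond C2-C6 forms. The bond C3-C2 breaks. The bond C5-C6 breaks. The bond C3-C5 rises to a double bond. The formyl carbon thus moves from one ring carbon to another while the shared edge opens.

A forecaster who saw only these structures reasoned that the shared bond should be the weakest in the molecule. It reasoned that opening this bond would leave C2 positive beside the oxygen and, mistakenly, that C5 would take up electron density that the formyl group could spread; such an opening would put the electron pair on C3, which the saturated C5 keeps out of conjugation with the formyl group. The forecaster thought the polarisation it had assumed would prepare the transfer of C6 from C5 to C2. The barrier was expected to be set by the stretching that the shared bond would need ahead of the migration. The forecaster pictured the transfer as a bridged event, so that the new bond to C2 and the old bond to C5 would change together. It expected the saddle point to lie centrally. It also expected a path in two stages, with the ring opening coming ahead of the migration.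

Two conventions are needed for what the calculation gives. For the energies, unless something else is named, an energy here is an electronic energy at B3LYP-D3(BJ)/def2-SVP in the gas phase, and a barrier is counted from the minimum at the reactant end of the path. For the bonds, the bond orders are of Wiberg's kind, in the IAO basis.

The place to begin is the reactant end of the stretch, where the separation between C6 and its new partner C2 is the thing to look at: 1% into the stretch of the path in which the bonds change, the electronic energy at B3LYP-D3(BJ)/def2-SVP in the gas phase stands at 20.1 kcal/mol above the minimum at the reactant end of the path; C2-C6 is 2.22 Å long (bond order 0.10), C3-C2 is 1.43 Å long (0.91), C5-C6 is 1.49 Å long (1.00).

The next matter is the top of the path. The climb comes out as a 40.4 kcal/mol barrier in electronic energy above the minimum at the reactant end of the path at B3LYP-D3(BJ)/def2-SVP in the gas phase. A single-point energy on the same geometries yields a 36.7 kcal/mol barrier in electronic energy above the minimum at the reactant end of the path at ωB97M-V/def2-TZVP//B3LYP-D3(BJ)/def2-SVP in the gas phase. On the height, the blind forecast of 22.0 kcal/mol for the barrier in electronic energy above the minimum at the reactant end of the path at B3LYP-D3(BJ)/def2-SVP in the gas phase came out 18.4 kcal/mol too low.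

Where on the path does this top stand? The transition state lies at 47% of the stretch of the path in which the bonds change. Regarding that location: the blind forecast that the transition state would be central holds: judged by how far the bond changes have come, the transition state is central.

How do the two bonds to the migrating carbon compare in their timing? C2-C6 reaches half of its change at 38% of the stretch of the path in which the bonds change, and C5-C6 reaches half of its change at 69% of that stretch. The blind forecast that the two bonds would change together along the path does not hold: along the path C5-C6 lags behind C2-C6. The shared ring bond can be set beside the new bond as well: along the path C3-C2 lags behind C2-C6.

As to the profile as a whole, the blind forecast that the path would run in two stages does not hold: the path runs in one stage.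

What remains is the product end of the stretch, where the old attachment of the formyl carbon at C5 and the former shared edge deserve attention: 97% into the stretch of the path in which the bonds change, the electronic energy at B3LYP-D3(BJ)/def2-SVP in the gas phase stands at 11.9 kcal/mol above the minimum at the reactant end of the path; C2-C6 is 1.46 Å long (bond order 1.00), C3-C2 is 1.89 Å long (0.07), C5-C6 is 2.05 Å long (0.19).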